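In the hydroxymethyl member, drawn as `CC[C:3]#[N+:4][N-:1]C.OC[C:6]#[CH:2]>>CC[c:3]1[n:4][n:1](C)[c:6](CO)[cH:2]1`, the molecule `CC[C:3]#[N+:4][N-:1]C` brings an ethyl group on C3 and a methyl group on N1, and it is common to all five members. N4 stands between C3 and N1 and carries no group. On the alkyne, C2 bears a hydrogen and C6 bears the group that varies. Two bonds form, C3-C2 and N1-C6, and the product `CC[c:3]1[cH:2][c:6](CO)[n:1](C)[n:4]1` holds a five-membered ring of C3, N4, N1, C6 and C2.

Beside the hydroxymethyl alkyne `[CH:2]#[C:6]CO` stand the ethyl member's `[CH:2]#[C:6]CC`, the ethoxy member's `[CH:2]#[C:6]OCC`, the cyclopropyl member's `[CH:2]#[C:6]C1CC1` and the 2-thienyl member's `[CH:2]#[C:6]c1cccs1`. The variation thus sits directly on a reacting atom. In the hydroxymethyl and ethyl members, C6 is bonded to the carbon of an open chain, and in the first that carbon bears a hydroxyl group. In the cyclopropyl member, C6 is bonded to a carbon of a three-membered ring. In the 2-thienyl member, it is bonded to the ring carbon next to sulfur in a five-membered ring. The ethoxy member alone has oxygen on C6.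

The forecaster reasoned that the barrier should fall as the group made C2 more nucleophilic and C6 more electrophilic. It also reasoned that conjugation with the triple bond should help by narrowing the frontier gap. The forecaster expected that the ethoxy member would have the lowest barrier, with oxygen lone-pair donation polarising the alkyne in that direction. The forecaster judged that the 2-thienyl member would come next, as a conjugating ring that should narrow the gap from both sides. The cyclopropyl member should sit in the middle, as a weaker conjugating donor through its bent bonds. The hydroxymethyl and ethyl groups would offer no conjugation. The forecaster thought that mild inductive withdrawal and a weak contact from the hydroxyl would put hydroxymethyl just below ethyl. The forecaster judged that ethyl would have the highest barrier.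

Energies are given in electronic energy at ωB97M-V/def2-TZVP//B3LYP-D3(BJ)/def2-SVP in the gas phase and a barrier is counted from the separated molecules, unless something else is named. The blind forecast that the barriers would rise in the order the ethoxy member, the 2-thienyl member, the cyclopropyl member, the hydroxymethyl member and the ethyl member does not hold: in rising order of the barrier in electronic energy above the separated molecules at ωB97M-V/def2-TZVP//B3LYP-D3(BJ)/def2-SVP in the gas phase: the hydroxymethyl member, 2.5 kcal/mol; the 2-thienyl member, 5.7 kcal/mol; the ethoxy member, 7.1 kcal/mol, and the cyclopropyl member, 7.6 kcal/mol, and the ethyl member, 7.7 kcal/mol, about the same. The series covers a range of 5.2 kcal/mol between the lowest and the highest value of the barrier in electronic energy above the separated molecules at ωB97M-V/def2-TZVP//B3LYP-D3(BJ)/def2-SVP in the gas phase in the series.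

Does the reaction energy go along with the barrier here? In rising order of the reaction energy in electronic energy between the separate, relaxed molecules of the two sides at ωB97M-V/def2-TZVP//B3LYP-D3(BJ)/def2-SVP in the gas phase: the ethoxy member, -120.6 kcal/mol; the hydroxymethyl member, -115.4 kcal/mol; the cyclopropyl member, -113.2 kcal/mol, and the 2-thienyl member, -113.0 kcal/mol, and the ethyl member, -112.7 kcal/mol, about the same. Among the five members, in three of the five pairs that differ in both, the lower barrier in electronic energy above the separated molecules at ωB97M-V/def2-TZVP//B3LYP-D3(BJ)/def2-SVP in the gas phase goes with the lower reaction energy between the separate, relaxed molecules of the two sides, in the other two with the higher: the two do not go one way together; in two further pairs the barrier differs though the reaction energy does not.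

The distances at the transition state come next. In rising order of the length of C3-C2 at the transition state: the hydroxymethyl member, 2.23 Å; the 2-thienyl member, 2.33 Å, and the ethyl member, 2.33 Å, and the cyclopropyl member, 2.34 Å, about the same; the ethoxy member, 2.49 Å. Among the five members, in every pair that differs in both, the lower barrier in electronic energy above the separated molecules at ωB97M-V/def2-TZVP//B3LYP-D3(BJ)/def2-SVP in the gas phase goes with the shorter C3-C2 distance at the transition state; in two further pairs the barrier differs though that distance does not.

In rising order of the length of N1-C6 at the transition state: the ethoxy member, 2.33 Å; the cyclopropyl member, 2.47 Å, and the ethyl member, 2.50 Å, about the same; the 2-thienyl member, 2.55 Å; the hydroxymethyl member, 2.62 Å. Among the five members, in every pair that differs in both, the lower barrier in electronic energy above the separated molecules at ωB97M-V/def2-TZVP//B3LYP-D3(BJ)/def2-SVP in the gas phase goes with the longer N1-C6 distance at the transition state.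

By bond order is meant the Wiberg bond order in the IAO basis, by charge the IAO charge, at B3LYP-D3(BJ)/def2-SVP. The transition state is early in all five members. C3-C2 and N1-C6 are about equally far along at the transition state of the cyclopropyl member; N1-C6 and C3-C2 are about equally far along at the transition state of the ethoxy member.

The charges on the two alkyne carbons vary from member to member. The calculation has C2 with a charge of -0.37 e at the transition state of the ethoxy member and C6 with a charge of 0.14 e. Beside these stand C2 with a charge of -0.27 e at the transition state of the ethyl member and C6 with a charge of -0.01 e. Next come C2 with a charge of -0.27 e at the transition state of the cyclopropyl member and C6 with a charge of -0.03 e. Then there are C2 with a charge of -0.25 e at the transition state of the hydroxymethyl member and C6 with a charge of -0.03 e. The remaining pair is C2 with a charge of -0.24 e at the transition state of the 2-thienyl member and C6 with a charge of -0.05 e. On the other side of the forming C3-C2 bond stands the carbon of the partner: in rising order of the charge on C3 at the transition state: the 2-thienyl member, 0.02 e, and the ethoxy member, 0.02 e, and the ethyl member, 0.02 e, and the cyclopropyl member, 0.03 e, about the same; the hydroxymethyl member, 0.06 e.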